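`CC/[CH:8]=[N+:2](/C)[O-:4].C[C:1](C)=[CH:3][N+](=O)[O-]`

Look at what sits on the reacting atoms before anything else. In one partner, C8 carries an ethyl group and a hydrogen and is double-bonded to N2. N2 bears a methyl group and O4, with a formal positive charge on N2 and a formal negative charge on O4. In the other partner, C1 carries two methyl groups, and its double-bond neighbour C3 carries a hydrogen and the nitro group. Here is the step as drawn: `CC/[CH:8]=[N+:2](/C)[O-:4].C[C:1](C)=[CH:3][N+](=O)[O-]>>CC[C@@H:8]1[N:2](C)[O:4][C:1](C)(C)[C@H:3]1[N+](=O)[O-]`. The step drawn here, read from left to right, is a 1,3-dipolar cycloaddition of a nitrone to an alkene.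

What has to happen? Two bonds form, C8-C3 and O4-C1. C8-N2 drops to a single bond, and C3-C1 drops to a single bond as well. The product as drawn holds a five-membered ring.

From the structures alone, what would you expect? The forecaster reasoned that the nitro group should reduce the barrier relative to an unactivated alkene. It thought that the two methyl groups on C1 would cost energy on approach. The forecaster judged the barrier by weighing the one against the other. The forecaster argued that trading two pi bonds for two sigma bonds should be strongly downhill. It reasoned that the substituents packed around one small ring should erode that gain.

So how high is the barrier? Before any number, fix the convention: energies are given in electronic energy at ωB97M-V/def2-TZVP//B3LYP-D3(BJ)/def2-SVP in the gas phase and a barrier is counted from the separated molecules, unless something else is named. The climb comes out as a barrier of 8.2 kcal/mol above the separated molecules, in electronic energy at ωB97M-V/def2-TZVP//B3LYP-D3(BJ)/def2-SVP in the gas phase. On the height of this climb, the blind forecast of 15.0 kcal/mol for the barrier in electronic energy above the separated molecules at ωB97M-V/def2-TZVP//B3LYP-D3(BJ)/def2-SVP in the gas phase proved 6.8 kcal/mol too high.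

Now change the kind of energy. Zero-point energy is the energy of vibration that a molecule retains even in its lowest state. With that term included, you arrive at a barrier of 9.7 kcal/mol above the separated molecules, in electronic energy with zero-point energy at ωB97M-V/def2-TZVP//B3LYP-D3(BJ)/def2-SVP in the gas phase. Next comes a barrier of 9.1 kcal/mol above the separated molecules, in enthalpy at ωB97M-V/def2-TZVP//B3LYP-D3(BJ)/def2-SVP in the gas phase. What about free energy? There you find a barrier of 23.6 kcal/mol above the separated molecules, in free energy (harmonic, 1 atm) at ωB97M-V/def2-TZVP//B3LYP-D3(BJ)/def2-SVP in the gas phase. Treat the low modes differently and you have a barrier of 23.9 kcal/mol above the separated molecules, in free energy (low modes after Grimme, 1 atm) at ωB97M-V/def2-TZVP//B3LYP-D3(BJ)/def2-SVP in the gas phase. Now switch the standard state, and the harmonic treatment comes to a barrier of 21.7 kcal/mol above the separated molecules, in free energy (harmonic, 1 M) at ωB97M-V/def2-TZVP//B3LYP-D3(BJ)/def2-SVP in the gas phase. The same switch for the low-mode treatment brings a barrier of 22.0 kcal/mol above the separated molecules, in free energy (low modes after Grimme, 1 M) at ωB97M-V/def2-TZVP//B3LYP-D3(BJ)/def2-SVP in the gas phase.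

What does the level of theory do? On the geometries optimised at B3LYP-D3(BJ)/def2-SVP, the saddle point's and those of the minima on both sides, the barrier in electronic energy above the separated molecules in the gas phase comes to 3.2 kcal/mol at B3LYP-D3(BJ)/def2-SVP, 9.5 kcal/mol at B3LYP-D3(BJ)/def2-TZVP, 3.7 kcal/mol at M06-2X/6-31G(d) and 8.2 kcal/mol at ωB97M-V/def2-TZVP. Set against the level of the geometries, from B3LYP-D3(BJ)/def2-SVP to B3LYP-D3(BJ)/def2-TZVP//B3LYP-D3(BJ)/def2-SVP the barrier, counted from the separated molecules, rises by 6.3 kcal/mol; both barriers are in electronic energy in the gas phase. For the other comparison, from B3LYP-D3(BJ)/def2-SVP to M06-2X/6-31G(d)//B3LYP-D3(BJ)/def2-SVP the barrier, counted from the separated molecules, moves by 0.5 kcal/mol: the two values count as about the same; both barriers are in electronic energy in the gas phase.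

What does a surrounding continuum do to the barrier? The barrier, counted from the separated molecules, rises by 4.2 kcal/mol on the way from the gas phase into a conductor-like polarizable continuum model of acetonitrile, at B3LYP-D3(BJ)/def2-SVP, in electronic energy. Alongside it, the barrier, counted from the separated molecules, rises by 3.9 kcal/mol on the way from the gas phase into the SMD (solvation model based on density) continuum model of acetonitrile, at B3LYP-D3(BJ)/def2-SVP, in electronic energy. Turning to the other solvent, the barrier, counted from the separated molecules, rises by 2.2 kcal/mol on the way from the gas phase into a conductor-like polarizable continuum model of toluene, at B3LYP-D3(BJ)/def2-SVP, in electronic energy. With its second model, the barrier, counted from the separated molecules, rises by 2.9 kcal/mol on the way from the gas phase into the SMD (solvation model based on density) continuum model of toluene, at B3LYP-D3(BJ)/def2-SVP, in electronic energy.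

Where does the step lead you? The path ends with a -24.2 kcal/mol reaction energy between the minima at the two ends of the path, in electronic energy at ωB97M-V/def2-TZVP//B3LYP-D3(BJ)/def2-SVP in the gas phase. The same path carries a -16.7 kcal/mol reaction energy between the minima at the two ends of the path, in electronic energy at B3LYP-D3(BJ)/def2-SVP in the gas phase. The calculation also finds a -33.6 kcal/mol reaction energy between the separate, relaxed molecules of the two sides, in electronic energy at ωB97M-V/def2-TZVP//B3LYP-D3(BJ)/def2-SVP in the gas phase. The blind forecast of -23.0 kcal/mol for the reaction energy in electronic energy between the separate, relaxed molecules of the two sides at ωB97M-V/def2-TZVP//B3LYP-D3(BJ)/def2-SVP in the gas phase proved 10.6 kcal/mol too high.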